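`CC(C)CCSC[C:3](C(F)(F)F)=[O:8].[MnH:6]<-1<-2(<-[C-]#[O+])(<-[C-]#[O+])<-[P:2](CC[NH:1]2CC[P:5]1(c1ccccc1)c1ccccc1)(c1ccccc1)c1ccccc1`

The organic partner is a trifluoromethyl ketone, with O8 on the carbonyl carbon C3 and a thioether chain ending in an isopentyl group, and it meets a manganese hydride complex in this step: `CC(C)CCSC[C:3](C(F)(F)F)=[O:8].[MnH:6]<-1<-2(<-[C-]#[O+])(<-[C-]#[O+])<-[P:2](CC[NH:1]2CC[P:5]1(c1ccccc1)c1ccccc1)(c1ccccc1)c1ccccc1>>CC(C)CCSC[C@H:3](C(F)(F)F)[O-:8].[Mn+:6]<-1<-2(<-[C-]#[O+])(<-[C-]#[O+])<-[NH:1](CC[P:5]1(c1ccccc1)c1ccccc1)CC[P:2]2(c1ccccc1)c1ccccc1`. At the start the two drawn molecules form a single complex. The ligands on Mn6 at the start include two carbon monoxide ligands and an amine pincer with two diphenylphosphino arms, alongside the hydride H6. Behind both energies and geometries stands OrbMol v2, a neural network potential. As drawn, C3-H6 forms while Mn6-H6 breaks. The step is a hydride transfer from manganese to a carbonyl carbon, which gives an ion pair. All three points were computed as singlets.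

The forecaster was given the drawing, the kind of step, the method and a note on the starting form, but no number. The forecaster judged H6 to sit on an electron-rich metal, fed by the phosphine arms and the amine and tempered somewhat by the carbon monoxide ligands, and it reasoned that the trifluoromethyl group made C3 an unusually strong acceptor and would steady the negative charge building on O8. It gave the thioether chain only a mild pull and little steric hindrance, while allowing that the sulfur could make weak contacts. It expected H1 to hydrogen-bond to O8 from the start, positioning the carbonyl and tightening as charge built, with H1 staying on N1 while H6 moved. It reasoned that charge separation normally costs heavily in the gas phase, but that the alkoxide stayed tightly paired with the cation through H1 while the fluorines spread its charge. It weighed this against the loss of a strong hydride bond and the open site left on the metal, and it settled on a roughly level or slightly downhill step with a modest barrier. With so strong an acceptor, it expected an early to central transition state, with Mn6-H6 stretched only modestly and C3-H6 still long.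

OrbMol v2 approximates ωB97M-V/def2-TZVPD, and a small network trained at this level on like steps corrected the electronic energies. Take the energies first. Values are gas-phase electronic energy, counted from the first minimum. The computation yields a barrier of 6.3 kcal/mol. A single conformer and arrangement of the partners was followed, and a lower one may exist. For the barrier the guess was 9.0 kcal/mol, 2.7 kcal/mol too high. The step ends 1.7 kcal/mol below its start. The forecast of -3.0 kcal/mol for end minus start lay 1.3 kcal/mol too low. The product form faces a barrier of 8.0 kcal/mol for the way back.

C3-H6 stands at 1.70 Å in the transition structure, and the guess for C3-H6 at the saddle, 1.65 Å, came out 0.05 Å too short. Mn6-H6 measures 1.74 Å in the transition structure, and the forecast of 1.70 Å for Mn6-H6 at the transition state came out 0.04 Å too short. At the saddle point the angle Mn6-H6-C3 comes to 148°. O8···H1 is 1.82 Å at the saddle point, and at the saddle point N1-H1 is 1.03 Å. At the saddle point O8-C3 reads 1.23 Å. Mn6-N1 is 2.14 Å in the transition state. Mn6-P2 is 2.27 Å at the saddle, and at the saddle point Mn6-P5 comes to 2.26 Å. H1 stays on N1, and at the end it holds O8 in an ion pair, and its own move was not followed. Though it is not drawn, at the end H6 is still held by Mn6 as well. Bond lengths at the start and the end are left out, as too few were checked. Zero-point energy is missing from the electronic energies, while a hydrogen moves in this step. Only this step of the cycle was calculated.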